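`[Rh+2:1]<-1<-2<-3<-4(<-[n:6]5cc(Cc6cc(C)cnc6)ccc5-c5[cH:7]c(ccc5)[NH:3]S(=O)(C)=O)(<-[c]5(C)[c]4(C)[c]3(C)[c-]1(C)[c]52C)[O:4]C(C)=[O:5]`

A: On both sides of the step N6 of the pyridine ring sits on Rh1, and the methanesulfonamide with H3 and the methylene bridge to the second pyridine ring go through untouched. Here is the step: `[Rh+2:1]<-1<-2<-3<-4(<-[n:6]5cc(Cc6cc(C)cnc6)ccc5-c5[cH:7]c(ccc5)[NH:3]S(=O)(C)=O)(<-[c]5(C)[c]4(C)[c]3(C)[c-]1(C)[c]52C)[O:4]C(C)=[O:5]>>[Rh+2:1]<-1<-2<-3<-4<-5(<-[c]6(C)[c]2(C)[c]5(C)[c]3([c-]64C)C)(<-[O:4]=C([OH:5])C)[c:7]2c(cccc2[NH:3]S(=O)(=O)C)-c2ccc(Cc3cc(cnc3)C)c[n:6]12`

B: What else sits on the metal at the start?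

A: The ligands on Rh1 at the start include pentamethylcyclopentadienyl and acetate.

B: And what takes place between the two forms?

A: What happens here is a carbon-hydrogen cleavage at rhodium in which a bound carboxylate takes the hydrogen.

B: As drawn, Rh1-C7 and H7-O5 form, and C7-H7 breaks. Though it is not drawn, at the start C7 is in contact with Rh1.

A: What charge does the whole system carry, and where do the numbers come from?

B: The complex is a cation with one charge, taken without a counterion. The source of both geometries and energies is OrbMol v2 (a neural network potential).

A: The forecast saw the drawing, the kind of step and a note on the starting form, and no number. It reasoned that with C7 already touching Rh1 and O5 free and pointing towards H7, much of the cost of opening a site and bringing the arene to the metal had been paid in the starting minimum, leaving mostly a proton shift from C7 to O5 inside a compact ring of atoms. It judged that the strongly donating methylated ring and the electrophilic cationic metal would acidify the bond between C7 and H7 (a mistake as to the ring, whose donation makes the metal less electrophilic), while N6 held the aryl ring in place as a chelate with little ring strain. It noted that C7 sat crowded between the pyridyl-bearing and sulfonamide-bearing carbons, against the bulky methylated ring, that the mildly electron-withdrawing sulfonamide helped the proton leave, and that its nitrogen-hydrogen group might hydrogen bond to acetate, stabilising the start and adding a little to the barrier. It gave the remote pyridylmethyl group little weight. It concluded that the barrier would be low and the saddle point product-like at the metal, with the bond from Rh1 to C7 almost formed and the bond from C7 to H7 well stretched, the proton roughly midway but still nearer carbon.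

B: What did the calculation find for the new bond to the metal?

A: Rh1-C7 measures 2.19 Å at the top, against 2.56 Å at the outset and 2.06 Å at the finish. The guess for Rh1-C7 in the transition structure, 2.18 Å, lay 0.01 Å too short.

B: And for the bond that breaks?

A: At the outset C7-H7 is 1.09 Å, at the top 1.34 Å. The guess of 1.34 Å for C7-H7 in the transition structure met the computed value.

B: Where does the travelling hydrogen end up?

A: H7-O5 is 1.31 Å at the top and 0.99 Å at the finish, and the angle C7-H7-O5 is 169° at the top.

B: What do the other contacts at the metal do?

A: Rh1-O4 passes from 2.07 Å at the outset to 2.12 Å at the top and to 2.18 Å at the finish. Rh1-N6 is 2.11 Å at the outset, 2.08 Å at the top and 2.08 Å at the finish. The angle O4-Rh1-C7 is 99° at the top, and the angle N6-Rh1-C7 goes from 76° at the top to 78° at the finish.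

B: And H3 on the amide?

A: At the outset the distance H3···O5 is 1.8 Å, at the top 2.7 Å, at the finish 3.5 Å.

B: How were the energies obtained?

A: OrbMol v2 approximates ωB97M-V/def2-TZVPD; a small network trained at this level on like steps corrected the electronic energies.

B: Which form is the zero?

A: The barrier counts from the form with one free carboxylate arm, not from the chelate. Gas-phase electronic energy is meant, counted from the starting form.

B: The calculation finds a barrier of 13.8 kcal/mol.

A: The barrier rests on one starting conformer.

B: The guess for the barrier, 9.0 kcal/mol, ended up 4.8 kcal/mol too low.

A: And the end of the step?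

B: The end lies at 0.7 kcal/mol against the start, which counts as level. Zero-point energy is left out of the electronic energies, and a hydrogen moves in this step.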